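At the top of this step, which atom holds the hydrogen? We begin by writing the reaction on the board: `Fc1c(F)c(F)c(C2([S@H+:4][SiH2-:5])CC2)c(F)c1F>>Fc1c(F)c(F)c(C2([S:4][SiH3:5])CC2)c(F)c1F`.

The step drawn here, read from left to right, is a shift of a hydrogen from sulfur to silicon in the Lewis adduct of a silylene with a single thiol molecule, the second half of the insertion into the S-H bond, computed in the gas phase.

Let us read the left side slowly. The carbon skeleton contains a three-membered ring, and one ring carbon carries a pentafluorophenyl group. That same carbon carries S4. Sulfur S4 bears H4 and is drawn with a positive formal charge, and its neighbour Si5 bears two further hydrogens and is drawn with a negative formal charge. On the right both atoms are drawn uncharged. One bond has to form, Si5-H4, and one has to break, S4-H4. Si5-S4 is drawn as a single bond on both sides.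

How long are the two bonds at the saddle point? We start from S4-H4 at 1.36 Å at the reactant end of the path, and the path finishes with Si5-H4 at 1.49 Å at the product end of the path. Between those ends, the optimised structure has lengths of 1.65 Å for Si5-H4 and 1.63 Å for S4-H4 at the transition state.

We need a yardstick for the next question: the bond orders are of Wiberg's kind, in the IAO basis and the charges are IAO charges, at B3LYP-D3(BJ)/def2-SVP. Which of the two bonds has come further, and what about the link between sulfur and silicon? The saddle point has Si5-H4 with a bond order of 0.54 at the transition state, S4-H4 with a bond order of 0.43 and Si5-S4 with a bond order of 0.74. Si5-H4 has made 58% of its change in bond order, and S4-H4 has made 58% of its change in bond order. That answers our opening question: Si5-H4 and S4-H4 are about equally far along at the transition state. The transition state is central, and along the path the bonds change in one stage.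

What becomes of the drawn charges on the two heavy atoms? The calculation assigns Si5 with a charge of -0.06 e at the reactant end of the path and S4 with a charge of 0.24 e. At the saddle point we read Si5 with a charge of 0.19 e at the transition state and S4 with a charge of 0.00 e. And the hydrogen in transit? We have H4 with a charge of 0.09 e at the reactant end of the path, and then H4 with a charge of 0.05 e at the transition state.

Now we turn to the energies. Here the level is PBE0-D3(BJ)/def2-TZVP//B3LYP-D3(BJ)/def2-SVP in the gas phase, energies are told in enthalpy and a barrier is measured from the minimum at the reactant end of the path, save where something else is named. How high is the climb? The calculation gives a 9.5 kcal/mol barrier above the minimum at the reactant end of the path, in enthalpy at PBE0-D3(BJ)/def2-TZVP//B3LYP-D3(BJ)/def2-SVP in the gas phase.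

And where does the step end? For the two ends of the path we have a reaction energy of -49.2 kcal/mol between the minima at the two ends of the path, in enthalpy at PBE0-D3(BJ)/def2-TZVP//B3LYP-D3(BJ)/def2-SVP in the gas phase.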